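The bonds to be made in `CCC[C:1](=[C:7]=[O:9])[C:2](C)=[O:5].C[CH:3]=[O:6]>>CCC[C:1]1=[C:2](C)[O:5][C@H:3](C)[O:6][C:7]1=[O:9]` are O5-C3 and C7-O6, and no bond is drawn as broken outright. The step drawn here, read from left to right, is a [4+2] cycloaddition of an alpha-oxoketene with a carbonyl compound to a 1,3-dioxin-4-one. The alpha-oxoketene `CCC[C:1](=[C:7]=[O:9])[C:2](C)=[O:5]` carries its ketene unit at C1: C7 is doubly bonded to C1 and to O9. C1 also bears a propyl chain and the acetyl carbon C2, and C2 holds a methyl group and the carbonyl oxygen O5. The four atoms O5, C2, C1 and C7 make up an open chain with a double bond at each end. The carbonyl compound `C[CH:3]=[O:6]` is an aldehyde: C3 bears a methyl group and a hydrogen and is doubly bonded to O6. C3-O6 drops to a single bond, as do O5-C2 and C1-C7, and C2-C1 rises to a double bond. What is new in `CCC[C:1]1=[C:2](C)[O:5][C@H:3](C)[O:6][C:7]1=[O:9]` is a six-membered ring with two ring oxygens, O5 and O6, both bonded to C3, which keeps its methyl group and hydrogen and is drawn with one configuration. C7 now bears O6 beside its carbonyl oxygen O9, and the new double bond carries the propyl chain on C1 and the methyl group on C2. The two barriers are taken from the separated molecules; one level serves throughout, B3LYP-D3(BJ)/def2-SVP, for geometries and harmonic frequencies too; free energies are for ideal gases at 1 atm each, 298.15 K; in this class two molecules meet at the saddle point. From electronic to Gibbs free energy a barrier adds three changes: zero-point energy, thermal enthalpy, and entropy times minus the temperature. In free energy the barrier of this step reads 19.0 kcal/mol, in electronic energy 3.5 kcal/mol: they differ by the correction, +15.5 kcal/mol. By itself the entropy term is +14.5 kcal/mol: two molecules that moved freely are one unit at the saddle point, and that motion is now vibration. Four in five of 86 counted steps of the class show a correction from +13.9 kcal/mol to +16.1 kcal/mol, median +15.0 kcal/mol; this step's correction lies inside that range. The rule to carry over: electronic barrier plus 15.0 kcal/mol gives the barrier in free energy, within 1.1 kcal/mol for at least four in five counted steps. Applied here the rule yields 18.5 kcal/mol, the calculation 19.0 kcal/mol; that leaves 0.5 kcal/mol, which is inside the margin.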